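`C[C@:8](C(F)(F)F)([CH3:5])[O:7][CH:1]=[O:3]`

How much does the barrier of this elimination move when the group on C8 is changed?

Let us read the drawing before any number, and take the trifluoromethyl member as our example: `C[C@:8](C(F)(F)F)([CH3:5])[O:7][CH:1]=[O:3]>>C[C:8](C(F)(F)F)=[CH2:5].[O:7]=[CH:1][OH:3]`. Look at C8 in it. That carbon carries four things: the ester oxygen O7, the trifluoromethyl group, a plain methyl group, and a second methyl group whose carbon is C5 and whose hydrogen H5 is the one that moves. O7 is joined to the formyl carbon C1, and C1 bears the double-bonded oxygen O3.

Now follow the atoms around. H5 leaves C5 and lands on O3. One bond forms, H5-O3, and two bonds break, H5-C5 and C8-O7. As drawn, C5-C8 rises to a double bond, O7-C1 rises to a double bond, and C1-O3 drops to a single bond. Try the ring with a pencil: start at C8, step to O7, then C1, then O3, then H5, then C5, and you are back at C8. These reacting atoms form a ring of six atoms at the transition state, and all four members share that ring. The two products are an alkene, here `C=C(C)C(F)(F)F`, and formic acid, `O=CO`.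

What differs from member to member? Only the group on C8. Besides the trifluoromethyl member there are the phenyl member, `C[C:8]([CH3:5])([O:7][CH:1]=[O:3])c1ccccc1`, the 4-fluorophenyl member, `C[C:8]([CH3:5])([O:7][CH:1]=[O:3])c1ccc(F)cc1`, and the isopropyl member, `CC(C)[C:8](C)([CH3:5])[O:7][CH:1]=[O:3]`. Hold on to these four names; all the comparisons below use them. Each group is bonded to C8 through a carbon atom. That carbon is one bond away from C8, and two bonds away from O7 and from C5. As drawn, the members fall into two pairs. In the phenyl and 4-fluorophenyl members that carbon belongs to a six-membered ring of carbons, and the 4-fluorophenyl member has one fluorine on the ring carbon opposite it. In the trifluoromethyl and isopropyl members that carbon belongs to no ring: it carries three fluorines in one, and two methyl groups and a hydrogen in the other. The ester end, O7, C1 and O3, is drawn alike in all four.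

What should the group do? The forecaster expected that C8 would carry partial positive charge at the transition state. It reasoned that the barrier would depend on how well the group on C8 could support that charge. The forecaster expected that the phenyl ring would conjugate with the developing empty orbital on C8, so the phenyl member should have the lowest barrier. The 4-fluorophenyl member should sit just above it. The forecaster thought that the inductive pull of the fluorine would slightly outweigh its donation. The isopropyl group would offer no conjugating pi system, so that member should sit above both ring members. The forecaster argued that the trifluoromethyl group would destabilize positive charge on C8, so that member should have the highest barrier of all four.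

One note on the energies that come now: unless something else is named, an energy here is an electronic energy at ωB97M-V/def2-TZVP on geometries from B3LYP-D3(BJ)/def2-SVP in the gas phase, and a barrier is counted from the reactant at its lowest located minimum. How do the four barriers stand? The blind forecast that the barriers would rise in the order the phenyl member, the 4-fluorophenyl member, the isopropyl member and the trifluoromethyl member holds as far as the calculation tells them apart: in rising order of the barrier in electronic energy above the reactant at its lowest located minimum at ωB97M-V/def2-TZVP//B3LYP-D3(BJ)/def2-SVP in the gas phase: the isopropyl member, 43.0 kcal/mol, and the 4-fluorophenyl member, 43.8 kcal/mol, and the phenyl member, 44.0 kcal/mol, about the same; the trifluoromethyl member, 50.8 kcal/mol. The calculation finds a range of 7.8 kcal/mol between the lowest and the highest value of the barrier in electronic energy above the reactant at its lowest located minimum at ωB97M-V/def2-TZVP//B3LYP-D3(BJ)/def2-SVP in the gas phase in the series. The method used for the geometries, on its own, gives a range of 8.3 kcal/mol between the lowest and the highest value of the barrier in electronic energy above the reactant at its lowest located minimum at B3LYP-D3(BJ)/def2-SVP in the gas phase in the series.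

Let us now take one quantity at a time, with the same four members. Next comes the energy of the whole reaction. From the ring pair the calculation has a reaction energy for the phenyl member of 16.7 kcal/mol in electronic energy between the separate, relaxed molecules of the two sides at ωB97M-V/def2-TZVP//B3LYP-D3(BJ)/def2-SVP in the gas phase, and beside it a reaction energy for the 4-fluorophenyl member of 16.7 kcal/mol in electronic energy between the separate, relaxed molecules of the two sides at ωB97M-V/def2-TZVP//B3LYP-D3(BJ)/def2-SVP in the gas phase. From the other pair it has a reaction energy for the trifluoromethyl member of 17.5 kcal/mol in electronic energy between the separate, relaxed molecules of the two sides at ωB97M-V/def2-TZVP//B3LYP-D3(BJ)/def2-SVP in the gas phase, and beside it a reaction energy for the isopropyl member of 18.4 kcal/mol in electronic energy between the separate, relaxed molecules of the two sides at ωB97M-V/def2-TZVP//B3LYP-D3(BJ)/def2-SVP in the gas phase.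

Now we look inside the transition state. For this part, the bond orders are of Wiberg's kind, in the IAO basis, at B3LYP-D3(BJ)/def2-SVP. Start with the bond to the leaving oxygen: in rising order of the length of C8-O7 at the transition state: the trifluoromethyl member, 2.05 Å; the isopropyl member, 2.22 Å; the phenyl member, 2.28 Å, and the 4-fluorophenyl member, 2.29 Å, about the same. Then look at the new bond to O3: in rising order of the length of H5-O3 at the transition state: the trifluoromethyl member, 1.30 Å; the isopropyl member, 1.39 Å; the 4-fluorophenyl member, 1.44 Å, and the phenyl member, 1.44 Å, about the same.

Lengths are one view, and shares of the change in bond order are another. In rising order of the share of its change in bond order that C8-O7 has made at the transition state: the trifluoromethyl member, 65%; the isopropyl member, 74%, and the phenyl member, 78%, and the 4-fluorophenyl member, 79%, about the same. The moving hydrogen has two bonds to watch. On the side of C5, in rising order of the share of its change in bond order that H5-C5 has made at the transition state: the 4-fluorophenyl member, 41%, and the phenyl member, 41%, and the isopropyl member, 46%, about the same; the trifluoromethyl member, 53%. On the side of O3, in rising order of the share of its change in bond order that H5-O3 has made at the transition state: the 4-fluorophenyl member, 34%, and the phenyl member, 34%, and the isopropyl member, 39%, about the same; the trifluoromethyl member, 46%.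

How evenly do the three bonds change? In rising order of the synchronicity at the transition state: the 4-fluorophenyl member, 0.73, and the phenyl member, 0.74, about the same; the isopropyl member, 0.80; the trifluoromethyl member, 0.91. Now put each member's three bonds into one figure. The three forming and breaking bonds have made 51% of their change in bond order on average at the transition state of the phenyl member, and the three forming and breaking bonds have made 51% of their change in bond order on average at the transition state of the 4-fluorophenyl member. From the other pair, the three forming and breaking bonds have made 53% of their change in bond order on average at the transition state of the isopropyl member, and the three forming and breaking bonds have made 55% of their change in bond order on average at the transition state of the trifluoromethyl member.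

Inside single members, the calculation also sets the bonds beside one another. At the transition state of the phenyl member, C8-O7 is further along than H5-O3, and C8-O7 is further along than H5-C5 at the transition state of the phenyl member. Turn to the ring member with fluorine: at the transition state of the 4-fluorophenyl member, C8-O7 is further along than H5-O3, and C8-O7 is further along than H5-C5 at the transition state of the 4-fluorophenyl member. Turn then to the isopropyl group: at the transition state of the isopropyl member, C8-O7 is further along than H5-O3, and at the transition state of the isopropyl member, C8-O7 is further along than H5-C5.

And the place of the saddle point on the path? The transition state is central in all four members.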